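`C[CH3:6].[H]/N=[C:8](/C)[N:3](O)O`

C8-C6, N3-H6, C6-H6 and N3-C8 are the four bonds at stake in `C[CH3:6].[H]/N=[C:8](/C)[N:3](O)O>>[H]/N=[C:8](/C)[CH2:6]C.O[NH:3]O`. What changes in this step is this: a carbon-carbon bond forms, a hydrogen-nitrogen bond forms, a carbon-hydrogen bond breaks and a carbon-nitrogen bond breaks; the class of this step holds steps that start from two molecules, taken from a public data set and computed anew, that share one pattern of such changes with it. For the class it counts which bonds change and which of them share an atom, nothing else in the molecules; no member has more than 10 non-hydrogen atoms.

Ethane, `C[CH3:6]`, brings C6, one of its two methyl carbons, and H6, one of the three hydrogens on C6. The other molecule, `[H]/N=[C:8](/C)[N:3](O)O`, is built round C8, a carbon with three neighbours: a methyl group, N3 through a single bond, and an imine nitrogen through a double bond. That imine nitrogen carries one hydrogen. N3 carries no hydrogen as drawn, and its other two bonds go to hydroxy groups. Neither molecule has a ring, and neither carries a formal charge. On the ethane side, C6-H6 breaks; on the other molecule, N3-C8 breaks. C8-C6 is the new bond in `[H]/N=[C:8](/C)[CH2:6]C`: C8 now bears an ethyl group, with C6 as the methylene carbon of that group. N3-H6 is the new bond in `O[NH:3]O`, where N3 now bears the former H6 and the two hydroxy groups. At the saddle point the reacting atoms C8, C6, H6 and N3 form a ring of four atoms.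

On geometries from B3LYP-D3(BJ)/def2-SVP throughout: electronic energies in the gas phase, with barriers from the separated molecules. This step's barrier is 84.5 kcal/mol at B3LYP-D3(BJ)/def2-SVP and 90.6 kcal/mol at ωB97M-V/def2-TZVP: it moves by +6.1 kcal/mol. The class's own record, 130 steps computed alike: a median move of +4.6 kcal/mol, eight of ten from +3.1 kcal/mol to +6.4 kcal/mol: this step lies inside that span. With the median of the class added, the barrier at B3LYP-D3(BJ)/def2-SVP met the one at ωB97M-V/def2-TZVP within 1.8 kcal/mol in eight of ten or more of the counted steps; the same sum and allowance serve for a next step computed alike. Taken as it is, this step's barrier at B3LYP-D3(BJ)/def2-SVP misses the one at ωB97M-V/def2-TZVP by 6.1 kcal/mol; once the median is added the distance is 1.5 kcal/mol (the sum: 89.1 kcal/mol): within the allowance. The 130 steps counted include this step.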